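`CC(=O)[N-:3][N+:4](C)=[CH2:2].N#Cc1cccc([C:9]#[CH:6])c1>>CC(=O)[N:3]1[N:4](C)[CH2:2][C:9](c2cccc(C#N)c2)=[CH:6]1`

`CC(=O)[N-:3][N+:4](C)=[CH2:2].N#CC[C:9]#[CH:6]>>CC(=O)[N:3]1[N:4](C)[CH2:2][C:9](CC#N)=[CH:6]1`

One class holds both reactions shown: taken from left to right as drawn, either one is a 1,3-dipolar cycloaddition of an azomethine imine to an alkyne.

Same in both: the azomethine imine on the left-hand side, with an acetyl group on N3, which carries the negative formal charge, and a methyl group on N4, which carries the positive one and is double-bonded to the methylene carbon C2. Its partner on the left is a terminal alkyne, with the triple bond C9-C6 and a hydrogen on C6. The right-hand side is one molecule, built around a five-membered ring of N3, N4, C2, C9 and C6. Two bonds are new there, C2-C9 and N3-C6, the same two in both reactions. C2-N4 drops to a single bond, and C9-C6 is a double bond where the left-hand side has a triple bond. No bond is gone outright; what is gone are the formal charges on N3 and N4.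

The one changed group sits on C9. In the 3-cyanophenyl member it is a benzene ring joined to C9 through a ring carbon, with the cyano group meta to that link. In the cyanomethyl member it is a methylene carbon joined to C9 and carrying the cyano group. On both sides of each reaction the group stands directly on C9, an atom whose bonds change: on the left an alkyne carbon, on the right a ring carbon bound to C2 and double-bonded to C6. The cyano group itself is further off, in both members.

Lower means further towards the negative; at 1.0 kcal/mol or less apart, two reaction energies are too close to call; the structures of reactants and products were optimised once, at B3LYP-D3(BJ)/def2-SVP, and both levels use them; what is compared throughout is the electronic reaction energy in the gas phase; for both members the reaction energy is taken between the separate, relaxed molecules of the two sides, right-hand side less left-hand side.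

The 3-cyanophenyl member has a reaction energy of -62.2 kcal/mol at M06-2X/def2-TZVP, the cyanomethyl member one of -63.5 kcal/mol, so that the cyanomethyl member lies 1.3 kcal/mol lower.

Taken at ωB97M-V/def2-TZVP, the reaction energy is -64.7 kcal/mol in the 3-cyanophenyl member's case and -66.3 kcal/mol in the cyanomethyl member's; the two differ by 1.6 kcal/mol, with the cyanomethyl member the lower.

The difference, the cyanomethyl member's reaction energy less the 3-cyanophenyl member's, is itself a reaction energy: that of a formal exchange, the cyanomethyl member's reaction run forwards and the 3-cyanophenyl member's run backwards.

The shifts from M06-2X/def2-TZVP to ωB97M-V/def2-TZVP are -2.5 kcal/mol (the 3-cyanophenyl member) and -2.8 kcal/mol (the cyanomethyl member); with its sign, the difference is -1.3 kcal/mol before and -1.6 kcal/mol after the change, 0.3 kcal/mol apart.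

For 263 counted pairs from 257 reactions of the class, 0.3 kcal/mol is the median size of a difference's change, 3.2 kcal/mol that of a reaction energy's shift; in eight pairs out of ten the change is 0.6 kcal/mol or less; of 212 pairs with a lower member at M06-2X/def2-TZVP, that member is still the lower at ωB97M-V/def2-TZVP in 202, the other one in none, and the call is too close in 10; this pair was itself counted for the class.

On a further pair from this class, carry the difference at M06-2X/def2-TZVP over unchanged; eight times out of ten the difference at ωB97M-V/def2-TZVP lies within 0.6 kcal/mol of that; the lower member stays the lower in 202 of 212 pairs that can be ranked; one reaction energy alone shifts by 3.2 kcal/mol in the median, at least double the 0.3 kcal/mol of a difference; the accuracy of either level is not what these counts test.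

This pair: a change of 0.3 kcal/mol in the difference, within the 0.6 kcal/mol that covers eight pairs in ten; and the cyanomethyl member keeps the lower reaction energy from M06-2X/def2-TZVP to ωB97M-V/def2-TZVP.

How often such an estimate holds was counted on some computed cases of the class; for further cases it may hold less often.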